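Let us put the two molecules on the board and read them as drawn. One molecule is `c1ccc([C:4]#[N+:9][CH2-:5])cc1`. A phenyl ring sits on C4, and C4 is tied by a triple bond to N9, which carries the formal positive charge. Next to N9 stands C5, a methylene end with two hydrogens and the formal negative charge. The other molecule is `C[C:7]#[CH:8]`, a triple bond between C7 and C8, with a methyl group on C7 and one hydrogen on C8. Each end of the chain C4, N9, C5 has its own neighbours, and the two carbons of the triple bond differ as well.

Two carbons of one molecule must join two carbons of the other, and we can draw that in two ways. We write the substituted carbon at substituted carbon path as `c1ccc([C:4]#[N+:9][CH2-:5])cc1.C[C:7]#[CH:8]>>C[C:7]1=[CH:8][CH2:5][N:9]=[C:4]1c1ccccc1`. Here C4-C7 forms and C5-C8 forms, and the ring of `CC1=CCN=C1c1ccccc1` carries its phenyl and methyl groups on neighbouring atoms. We write the substituted carbon at unsubstituted carbon path as `c1ccc([C:4]#[N+:9][CH2-:5])cc1.C[C:7]#[CH:8]>>C[C:7]1=[CH:8][C:4](c2ccccc2)=[N:9][CH2:5]1`. Here C4-C8 forms and C5-C7 forms, and in `CC1=CC(c2ccccc2)=NC1` the methyl-bearing carbon stands next to the methylene carbon. Both products hold a five-membered ring, and both have lost the formal charges of the drawing.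

Which pairing should come with the lower barrier? The forecaster reasoned, probably mistakenly, that the donor orbital of the dipole would have its largest amplitude on the carbanion-like end C5; in a nitrile ylide like this one, the largest amplitude usually lies on the nitrile carbon, C4. It reasoned that the methyl group would raise the acceptor amplitude at the remote carbon (probably also a mistake, as a methyl group tends to shift the donor amplitude there instead), and that C8 would therefore be the better site for attack. The forecaster argued that C5 should pair with C8, and that this pairing would send C4 onto C7. The forecaster expected that the substituted carbon at substituted carbon path would have the lower barrier.

One convention before any energy: here the level is ωB97M-V/def2-TZVP//B3LYP-D3(BJ)/def2-SVP in the gas phase, energies are told in electronic energy and a barrier is measured from the separated molecules, save where something else is named. Now the two barriers. The blind forecast that the substituted carbon at substituted carbon path would have the lower barrier does not hold: the barrier in electronic energy above the separated molecules at ωB97M-V/def2-TZVP//B3LYP-D3(BJ)/def2-SVP in the gas phase on the substituted carbon at substituted carbon path, 9.8 kcal/mol, and that on the substituted carbon at unsubstituted carbon path, 10.6 kcal/mol, are about the same.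

How far have the two paths come at their saddle points? For that we need the yardstick: bond orders are Wiberg bond orders in the IAO basis and charges are IAO charges, at B3LYP-D3(BJ)/def2-SVP. The transition state is early in both paths. We stay with the substituted carbon at substituted carbon path and ask about its two new bonds. C5-C8 and C4-C7 are about equally far along at the transition state of the substituted carbon at substituted carbon path. On average the two forming bonds stand at 20% of their change in bond order at the transition state of the substituted carbon at substituted carbon path. Then the same questions for the other path. C5-C7 and C4-C8 are about equally far along at the transition state of the substituted carbon at unsubstituted carbon path. On average the two forming bonds stand at 19% of their change in bond order at the transition state of the substituted carbon at unsubstituted carbon path. Next we set the balance of the two new bonds side by side. The synchronicity at the transition state of the substituted carbon at unsubstituted carbon path, 0.98, is larger than that at the transition state of the substituted carbon at substituted carbon path, 0.92.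

Back to the energies of the two saddle points. The barrier in electronic energy above the separated molecules at ωB97M-V/def2-TZVP//B3LYP-D3(BJ)/def2-SVP in the gas phase of the substituted carbon at unsubstituted carbon path and that of the substituted carbon at substituted carbon path lie 0.8 kcal/mol apart, which counts as about the same. The substituted carbon at substituted carbon path and the substituted carbon at unsubstituted carbon path lie too close to name a winner.

What can we still tell apart at these saddle points? We look at the carbon with the phenyl ring. The charge on C4 at the transition state of the substituted carbon at substituted carbon path, 0.00 e, is more negative than that at the transition state of the substituted carbon at unsubstituted carbon path, 0.03 e. Then the methylene end. The charge on C5 at the transition state of the substituted carbon at substituted carbon path, -0.22 e, is more positive than that at the transition state of the substituted carbon at unsubstituted carbon path, -0.25 e.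

Now the products, two five-membered rings with the same groups in different places. The reaction energy in electronic energy between the separate, relaxed molecules of the two sides at ωB97M-V/def2-TZVP//B3LYP-D3(BJ)/def2-SVP in the gas phase on the substituted carbon at substituted carbon path, -93.5 kcal/mol, is higher than that on the substituted carbon at unsubstituted carbon path, -95.6 kcal/mol. We close the board with a second pair of barriers, where the barrier in electronic energy above the separated molecules at B3LYP-D3(BJ)/def2-SVP in the gas phase on the substituted carbon at substituted carbon path, 7.2 kcal/mol, and that on the substituted carbon at unsubstituted carbon path, 7.7 kcal/mol, are about the same.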